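We begin at the reactant end of the path, before any bond has started to change. The reaction as drawn is `CC(C)(c1cccc(Cl)c1)[CH:4]=[O+:2][BH3-:8]>>CC(C)(c1cccc(Cl)c1)[CH2:4][O:2][BH2:8]`. The step drawn here, read from left to right, is a hydride shift from boron to carbon in the Lewis adduct of a borane and a carbonyl compound.

The species at this end is `CC(C)(c1cccc(Cl)c1)[CH:4]=[O+:2][BH3-:8]`, a single molecule in which boron is already attached to the carbonyl oxygen. O2 carries the formal positive charge and B8 the formal negative charge. B8 holds three hydrogens, and H8 is the one that moves. Apart from those hydrogens, the sole neighbour of B8 is O2. C4 is doubly bonded to O2 and bears one hydrogen and one carbon substituent. That substituent is a quaternary carbon, directly next to C4, with no hydrogen of its own. It carries two methyl groups and a phenyl ring, and the ring has a chlorine at a meta position relative to the quaternary carbon.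

In this molecule B8, O2 and C4 stand in a chain with O2 in the middle, and H8 is bound to one end of that chain. The product has H8 bound to the other end. Reading the drawing from left to right, one bond forms and one breaks. H8-C4 forms, a new bond between the carbonyl carbon and the hydrogen that came from boron. B8-H8 breaks. C4-O2 drops to a single bond. B8-O2 is drawn as a single bond on both sides, and the drawing gives it no change.

The species at the other end is `CC(C)(c1cccc(Cl)c1)[CH2:4][O:2][BH2:8]`. C4 now has four neighbours, all joined by single bonds: O2, the quaternary carbon, the former H8 and the hydrogen it carried from the start. B8 holds two hydrogens and remains joined to O2. The formal charges of the reactant are gone, and both O2 and B8 are drawn neutral. The two methyl groups, the phenyl ring and its chlorine are drawn alike on both sides. The step opens no ring and closes none.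

How far a bond has come means the share that it has made of its change in Wiberg bond order between the path's two ends; energies are electronic, at B3LYP-D3(BJ)/def2-SVP, in the gas phase, counted from the minimum at the reactant end of the path. The step has a barrier of 15.0 kcal/mol and a reaction energy of -36.4 kcal/mol. At the saddle point H8-C4 measures 2.08 Å (bond order 0.06) and B8-H8 measures 1.24 Å (bond order 0.87). On the mean the two forming and breaking bonds have come 7% of their way at the saddle point; the 238 steps of its class computed alike show a median of 9%, eight of ten between 5% and 13%: this step lies inside that span. Of these steps the half with a reaction energy of -37.7 kcal/mol or under has its saddle points at a median of 11%, the other half at 8%: 3 points apart, the more downhill half the further along, but step by step the tie is weak (a correlation of -0.25 between reaction energy and progress; short of -0.50): in this class the two halves do not part clearly; this step is of the less downhill half. Three classes computed alike, in the order of their median reaction energies, each with that median and with the median of how far the bonds have come at its saddle points: this step's own class, 238 steps: -37.7 kcal/mol, 9%; 53 steps of the kind a [2+2] cycloaddition of a ketene with an alkene to a cyclobutanone: -28.4 kcal/mol, 41%; 648 steps of the kind a [1,5]-sigmatropic hydrogen shift: -1.4 kcal/mol, 49%. In this step's class the bonds have come within 4 points of the class's median in eight of ten or more of the steps: so much to allow for on a next step of the class.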